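At the reactant end of the path, ahead of any change in a bond, the case under discussion consists of two separate molecules, and the whole step is written `C/[N:7]=[N+:8](\C)[N-:2]C(=O)C(F)(F)F.C1C[CH:3]=[CH:4]O1>>C[N:7]1[N:8](C)[N:2](C(=O)C(F)(F)F)[C@H:3]2CCO[C@@H:4]12`.

The step drawn here, read from left to right, is a 1,3-dipolar cycloaddition of an azimine to an alkene.

The azimine `C/[N:7]=[N+:8](\C)[N-:2]C(=O)C(F)(F)F` is an open chain of three nitrogen atoms, N7, N8 and N2. N7 stands at one end of the chain; it carries a methyl group and is drawn with a double bond to N8. N8, the middle atom, carries another methyl group and the formal positive charge. N2 stands at the other end and carries the formal negative charge. It is also bonded to the carbonyl carbon of a trifluoroacetyl group, and that carbonyl carbon in turn bears a trifluoromethyl group.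

The alkene `C1C[CH:3]=[CH:4]O1` is a ring of five atoms: C3, C4, one oxygen and two methylene carbons. C3 and C4 are the two carbons of the double bond, and each carries one hydrogen. The two ends of this double bond differ in their neighbours: C4 is bonded to the ring oxygen, whereas C3 is bonded to a methylene carbon of the ring.

Two bonds form in this step, N7-C4 and N2-C3, and none is drawn as breaking. N7-N8 drops to a single bond, and C4-C3 drops to a single bond. The drawn product is `C[N:7]1[N:8](C)[N:2](C(=O)C(F)(F)F)[C@H:3]2CCO[C@@H:4]12`, and it bears no formal charge. In it, N7 is bonded to its methyl group, to N8 and to C4. N8 is bonded to its methyl group, to N7 and to N2. N2 is bonded to the trifluoroacetyl group, to N8 and to C3. C4 now stands between the ring oxygen and N7, while C3 stands between a methylene carbon and N2. The three nitrogen atoms and these two carbons make up a new ring, which shares the C3-C4 bond with the ring that holds the oxygen.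

Between the two ends of the path, at the saddle point, the reacting atoms N7, N8, N2, C3 and C4 form a ring of five atoms, and the transition state is endo.

Energies are electronic, at B3LYP-D3(BJ)/def2-SVP in the gas phase, counted from the complex of the two partners; how far a bond has come means the share made of its change in Wiberg bond order between the path's two ends. The step has a barrier of 14.5 kcal/mol and a reaction energy of -35.9 kcal/mol. The saddle point in numbers: N7-C4 2.17 Å (bond order 0.34) and N2-C3 2.15 Å (bond order 0.34). At the saddle point the two forming bonds have come 34% of their way on the mean; its class, 45 steps computed alike, has a median of 39%, with eight of ten from 35% to 41%: this step lies at the lower edge of that span, within a point of its end. Up to a reaction energy of -26.9 kcal/mol, their median, these steps make up the more downhill half, with saddle points at a median of 38%; the other half at 40%: in this class the bonds have come less far at the saddle points of the more downhill steps; this step is of the more downhill half. Beside two other classes computed alike, from the most downhill on, each with its median reaction energy and the median of how far the bonds have come at its saddle points: a 1,3-dipolar cycloaddition of an azomethine ylide to an alkyne, 123 steps: -67.2 kcal/mol, 21%; this step's class, 45 steps: -26.9 kcal/mol, 39%; a 1,3-dipolar cycloaddition of nitrous oxide to an alkene, 71 steps: +0.9 kcal/mol, 42%. On a next step of this step's class allow for 4 points to either side of the class's median: eight of ten or more of its steps lie within that; less far the more downhill that next step is. At the more reliable ωB97M-V/def2-TZVP the median reaction energy for the 1,3-dipolar cycloaddition of nitrous oxide to an alkene would be about -5 kcal/mol in place of +0.9 kcal/mol, so over half of the steps counted for it are downhill, not uphill.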